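Question: in `[H]/N=[C:7](/[N:3]=N/N)[CH3:8]>>[H]/N=[C-:7]/[N:3](N=[NH2+])[CH3:8]`, a methyl group leaves the imine carbon for the neighbouring azo nitrogen; does that nitrogen show the greatest change toward positive charge among the reacting atoms on the way to the transition state?

Answer. As drawn, the reactant is a chain: an imine carbon that bears a methyl group and an azo nitrogen, then a second azo nitrogen with a terminal amino group. The product has the methyl group on nitrogen, a formally anionic carbon and a cationic terminal nitrogen. C8-N3 forms and C8-C7 breaks.

In e, and in the order reactant end of the path, transition state, product end, the labelled atoms bear these IAO charges, at B3LYP-D3(BJ)/def2-SVP: C7 0.26, 0.22, -0.07; C8 -0.43, -0.39, -0.30; N3 -0.24, -0.01, 0.09.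

N3 is the azo nitrogen bonded to the imine carbon, and in the product it holds the methyl group. In the calculation, the largest shift toward positive charge among the labelled atoms on the way to the transition state is N3's: 0.23 e. Most of the shift in charge on the labelled atoms comes after the transition state.

Once more in the order reactant end of the path, transition state, product end, the bonds that change have these Wiberg orders (IAO basis, at B3LYP-D3(BJ)/def2-SVP): C8-N3 0.02, 0.42, 0.98; C8-C7 1.01, 0.26, 0.01.

C8 is the methyl carbon, C7 the imine carbon that is drawn with the formal negative charge in the product. For the two bonds of the migrating methyl group, among the bonds that form or break the one furthest along at the transition state is C8-C7, which breaks, at 75% of its change in bond order; the one least far along is C8-N3, which forms, at 42%. The synchronicity at the transition state is 0.72: it is counted over the bonds that form or break (C8-N3 and C8-C7), and 1 would mean that all of them have gone through the same share of their change in bond order.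

For the passage of the methyl group from C7 to N3 the calculation gives a 98.3 kcal/mol barrier in electronic energy above the minimum at the reactant end of the path at ωB97M-V/def2-TZVP//B3LYP-D3(BJ)/def2-SVP in the gas phase.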